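Put two members of one reaction side by side, the methyl member and the trifluoromethyl member. The methyl member is drawn as `O=c1o[cH:8][cH:3][c:4](-c2ccccc2)[cH:7]1.C[C:5]#[CH:9]>>C[C:5]1=[CH:9][C@H:8]2OC(=O)[C@@H:7]1[C:4](c1ccccc1)=[CH:3]2`. The trifluoromethyl member is drawn as `O=c1o[cH:8][cH:3][c:4](-c2ccccc2)[cH:7]1.FC(F)(F)[C:5]#[CH:9]>>O=C1O[C@@H:8]2[CH:3]=[C:4](c3ccccc3)[C@H:7]1[C:5](C(F)(F)F)=[CH:9]2`. What do these two share with the hydroxymethyl and methoxy members, what separates all four, and how high is the climb in each?

The shared part comes first. All four start from `O=c1[cH:7][c:4](-c2ccccc2)[cH:3][cH:8]o1`. Its ring has six atoms, one of them oxygen and one a carbonyl carbon. The phenyl group stands on C4. C7 is bonded to the carbonyl carbon, and C8 to the ring oxygen. The partner is a terminal alkyne with C5 and C9 as its triple-bonded carbons. Two bonds form, C7-C5 and C8-C9. C4-C3 gains double-bond character, while C7-C4 and C3-C8 drop to a single bond. C5-C9 goes from a triple to a double bond as drawn. The product, `CC1=C[C@@H]2C=C(c3ccccc3)[C@H]1C(=O)O2` in the methyl member, has a new ring of six carbons, bridged by the carbonyl carbon and the ring oxygen.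

What differs? The four partners are `[CH:9]#[C:5]C`, `[CH:9]#[C:5]CO`, `[CH:9]#[C:5]OC` and `[CH:9]#[C:5]C(F)(F)F`, for the methyl, hydroxymethyl, methoxy and trifluoromethyl members. The varied group stands on C5 in every member, and C9 keeps its hydrogen. The group therefore sits on the carbon that bonds to C7. In the methyl, hydroxymethyl and trifluoromethyl members, a carbon is bonded to C5; in the methoxy member, an oxygen. That carbon bears three hydrogens in the methyl member, two hydrogens and a hydroxyl oxygen in the hydroxymethyl member, and three fluorines in the trifluoromethyl member.

How high are the climbs? To weigh them against one another, note that barriers are counted from the separated molecules; unless something else is named they are given in electronic energy, in the gas phase, at ωB97M-V/def2-TZVP//B3LYP-D3(BJ)/def2-SVP. For these four, in rising order of the barrier in electronic energy above the separated molecules at ωB97M-V/def2-TZVP//B3LYP-D3(BJ)/def2-SVP in the gas phase: the trifluoromethyl member, 19.8 kcal/mol; the hydroxymethyl member, 21.0 kcal/mol, and the methoxy member, 21.6 kcal/mol, about the same; the methyl member, 23.6 kcal/mol. Between them the values span a range of 3.8 kcal/mol between the lowest and the highest value of the barrier in electronic energy above the separated molecules at ωB97M-V/def2-TZVP//B3LYP-D3(BJ)/def2-SVP in the gas phase in the series. Beside it stands a range of 4.4 kcal/mol between the lowest and the highest value of the barrier in electronic energy above the separated molecules at B3LYP-D3(BJ)/def2-SVP in the gas phase in the series.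

What happens to the energy of the whole reaction from member to member? In the calculation, in rising order of the reaction energy in electronic energy between the separate, relaxed molecules of the two sides at ωB97M-V/def2-TZVP//B3LYP-D3(BJ)/def2-SVP in the gas phase: the methoxy member, -50.6 kcal/mol; the trifluoromethyl member, -46.4 kcal/mol; the hydroxymethyl member, -42.6 kcal/mol; the methyl member, -39.0 kcal/mol. Does the barrier go along with the reaction energy here?

Among the four members, in four of the five pairs that differ in both, the lower barrier in electronic energy above the separated molecules at ωB97M-V/def2-TZVP//B3LYP-D3(BJ)/def2-SVP in the gas phase goes with the lower reaction energy between the separate, relaxed molecules of the two sides, in the other one with the higher.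

The next question concerns the transition state itself. How far apart are C8 and C9 there? The optimised structures have C8-C9 at 2.12 Å at the transition state of the methyl member and C8-C9 at 2.15 Å at the transition state of the hydroxymethyl member. The same pair of atoms stands at C8-C9 at 2.28 Å at the transition state of the methoxy member and C8-C9 at 2.26 Å at the transition state of the trifluoromethyl member. Does the C8-C9 distance go along with the barrier?

Among the four members, in every pair that differs in both, the lower barrier in electronic energy above the separated molecules at ωB97M-V/def2-TZVP//B3LYP-D3(BJ)/def2-SVP in the gas phase goes with the longer C8-C9 distance at the transition state; in two further pairs the barrier differs though that distance does not.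

Next comes the bonding at the saddle point. Here the bond orders are of Wiberg's kind, in the IAO basis, at B3LYP-D3(BJ)/def2-SVP. Where on the path do the four saddle points stand? The calculation finds that the transition state is early in all four members.

How far has C8-C9 come? In rising order of the share of its change in bond order that C8-C9 has made at the transition state: the methoxy member, 30%, and the trifluoromethyl member, 31%, about the same; the hydroxymethyl member, 37%, and the methyl member, 39%, about the same. And the other new bond, C7-C5? For two members, C7-C5 has covered 29% of the way to its product bond order at the transition state of the methyl member, and C7-C5 has covered 30% of the way to its product bond order at the transition state of the hydroxymethyl member. For the remaining two, C7-C5 has covered 31% of the way to its product bond order at the transition state of the methoxy member, and C7-C5 has covered 32% of the way to its product bond order at the transition state of the trifluoromethyl member.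

How evenly do the two new bonds share the change? In rising order of the synchronicity at the transition state: the methyl member, 0.85, and the hydroxymethyl member, 0.89, about the same; the methoxy member, 0.99, and the trifluoromethyl member, 0.99, about the same. Looking at the two new bonds member by member, at the transition state of the trifluoromethyl member, C7-C5 and C8-C9 are about equally far along, and C7-C5 and C8-C9 are about equally far along at the transition state of the methoxy member.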